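`O=C(C(F)(F)F)[C:5]#[N+:3][S-:6].FC(F)(F)/[N:8]=[CH:4]/c1ccccc1`

C5-C4 and S6-N8 are the two bonds that have to be made in `O=C(C(F)(F)F)[C:5]#[N+:3][S-:6].FC(F)(F)/[N:8]=[CH:4]/c1ccccc1>>O=C(C(F)(F)F)[C:5]1=[N:3][S:6][N:8](C(F)(F)F)[C@@H:4]1c1ccccc1`, and no bond is drawn as broken outright. C4-N8 drops to a single bond. C5-N3 is drawn triple on the left and double on the right. In the drawing, N3 carries a formal positive charge and S6 a formal negative one, and the product carries neither. C5 bears the trifluoroacetyl group, C4 bears a phenyl ring, and N8 bears a trifluoromethyl group. The product contains a five-membered ring.

As drawn, from left to right, this step is a 1,3-dipolar cycloaddition of a nitrile sulfide to an imine. This way round is one of two ways in which these two partners could add; calculation alone does not settle which way such partners take in an experiment.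

How high is the saddle point between these structures? From which starting point is that height counted? And how far does the figure move when the same geometries are taken to other levels?

To answer in numbers, unless the sentence names something else, read every energy as electronic energy at ωB97M-V/def2-TZVP on geometries from B3LYP-D3(BJ)/def2-SVP in the gas phase and every barrier as measured from the separated molecules. On that footing, the step has a barrier of 9.0 kcal/mol in electronic energy above the separated molecules at ωB97M-V/def2-TZVP//B3LYP-D3(BJ)/def2-SVP in the gas phase.

The separated molecules are one possible zero. The reactant end of the path offers another, the complex of the two partners. Taking that minimum as the zero, the calculation finds a barrier of 14.5 kcal/mol in electronic energy above the complex of the two partners at ωB97M-V/def2-TZVP//B3LYP-D3(BJ)/def2-SVP in the gas phase. How far apart do the two zeros lie at the level that supplied the geometries? Counted from the complex of the two partners the barrier in electronic energy at B3LYP-D3(BJ)/def2-SVP in the gas phase is 8.6 kcal/mol higher than counted from the separated molecules. Keep basis-set superposition in mind: with a double-zeta basis, partners that sit close use each other's basis functions, so the complex and the saddle point both come out a few kcal/mol too low relative to the separated molecules.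

The second thing to vary is the method, with the structures left as they stand. Keeping the structures of the saddle point and of the minima on both sides as B3LYP-D3(BJ)/def2-SVP gave them, the barrier in electronic energy above the separated molecules in the gas phase is 5.5 kcal/mol at B3LYP-D3(BJ)/def2-SVP, 7.1 kcal/mol at PBE0-D3(BJ)/def2-TZVP, 9.0 kcal/mol at ωB97X-D/def2-SVP and 9.0 kcal/mol at ωB97M-V/def2-TZVP. Two of these figures can also be read as shifts against the level of the geometries. With B3LYP-D3(BJ)/def2-SVP as the reference, PBE0-D3(BJ)/def2-TZVP//B3LYP-D3(BJ)/def2-SVP gives a barrier, counted from the separated molecules, that is 1.6 kcal/mol higher, in electronic energy in the gas phase. With B3LYP-D3(BJ)/def2-SVP as the reference, ωB97X-D/def2-SVP//B3LYP-D3(BJ)/def2-SVP gives a barrier, counted from the separated molecules, that is 3.5 kcal/mol higher, in electronic energy in the gas phase.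

Where does the step lead? The path ends at the minimum of the ring product. The step has a reaction energy of -19.9 kcal/mol in electronic energy between the minima at the two ends of the path at B3LYP-D3(BJ)/def2-SVP in the gas phase. The path shows a reaction energy of -34.9 kcal/mol in electronic energy between the minima at the two ends of the path at ωB97M-V/def2-TZVP//B3LYP-D3(BJ)/def2-SVP in the gas phase.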